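`CCCN(CCC)[C@H]1CCn2c(ccc2[C:1](C(F)(F)F)=[O:7])C1.[MnH:5]<-1<-2(<-[C-]#[O+])(<-[NH:3](CC[P:8]2(C)C)CC[P:6]1(C)C)<-[C-]#[O+]`

I begin with what stays the same on both sides. P6 and P8 stay on Mn5. The trifluoromethyl group and the aromatic ring stay on C1. The dipropylamino group stays on its ring. Now the whole step.

`CCCN(CCC)[C@H]1CCn2c(ccc2[C:1](C(F)(F)F)=[O:7])C1.[MnH:5]<-1<-2(<-[C-]#[O+])(<-[NH:3](CC[P:8]2(C)C)CC[P:6]1(C)C)<-[C-]#[O+]>>CCCN(CCC)[C@H]1CCn2c(ccc2[C@@H:1](C(F)(F)F)[O-:7])C1.[Mn+:5]<-1<-2(<-[NH:3](CC[P:6]1(C)C)CC[P:8]2(C)C)(<-[C-]#[O+])<-[C-]#[O+]`

The step is the shift of a hydride from a pincer complex of manganese to a carbonyl group, as far as the ion pair. As drawn, C1-H5 forms, and Mn5-H5 breaks. I watch H5 and nothing else for now. At the start Mn5 carries two carbon monoxide ligands and an amine pincer with two dimethylphosphino arms. The source of both geometries and energies is OrbMol v2, a neural network potential. At the start C1 and O7 form a carbonyl group. At the end O7 carries a negative charge, the metal carries a positive one, and C1 is a stereocentre. At the start the two molecules make up one complex.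

The forecaster was given the structures, the type of step, the method and a remark on the start, and no number. The forecaster judged that the two electron-rich phosphino arms and the amine donor kept H5 quite hydridic, despite the accepting carbon monoxide ligands. It reasoned that the trifluoromethyl group made C1 strongly electrophilic and stabilised the developing alkoxide on O7, while the attached aromatic ring pushed electron density into the carbonyl and took back part of that activation. It expected N3-H3 to hold O7 by a hydrogen bond that strengthened as charge built, and it pictured a concerted outer-sphere transfer without proton movement. It took charge separation in the gas phase as the main penalty, but reasoned that a tight ion pair, with O7 held by H3 and lying beside the cationic metal and its open site, would keep the step only moderately uphill. It expected a modest but real barrier, as the metal-hydride bond had to stretch and the ring conjugation had to be disturbed. It judged that an uphill step put the saddle point somewhat late, with Mn5-H5 stretched and C1-H5 still well above its length at the end.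

Now the calculation. OrbMol v2 approximates ωB97M-V/def2-TZVPD; a small network taught at this level on similar steps corrected its electronic energies. All three points were calculated with paired spins, as a singlet. Barriers are counted from the starting minimum, as gas-phase electronic energy. This step has an activation barrier of 6.0 kcal/mol. The barrier starts from a single conformer and arrangement of the partners, and a lower one is not ruled out. The guess for the barrier, 14.0 kcal/mol, was 8.0 kcal/mol too high.

How does the step finish? The step ends 4.0 kcal/mol below its start. On the end minus the start the forecaster named 6.0 kcal/mol, which is 10.0 kcal/mol too high. Zero-point energy is left out of the electronic energies, while a hydrogen moves in this step.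

Where does H5 sit between its two partners? C1-H5 reads 1.70 Å at the saddle. The guess for C1-H5 at the transition state, 1.55 Å, proved 0.15 Å too short. Mn5-H5 is 1.71 Å at the saddle point. The guess for Mn5-H5 in the transition structure, 1.78 Å, was 0.07 Å too long.

What is O7 doing meanwhile? O7···H3 is 1.94 Å in the transition state. N3-H3 is 1.03 Å at the transition state. O7-C1 comes to 1.24 Å at the saddle point.

What does the metal keep around it? Mn5-N3 comes to 2.14 Å at the saddle point. Mn5-P8 is 2.25 Å at the saddle point. Mn5-P6 is 2.27 Å at the transition state.

Last, I look at the final arrangement. At the end H3 is still on N3 and holds O7, and the two ions lie together as a pair. It is not drawn, but at the end H5 is still held by Mn5 as well. No bond lengths are given for the start and the end, as too few were checked. The other steps of the cycle were left out.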